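Which bonds have to be made and broken in `COCC[C:4](C)=[O+:2][BH3-:9]>>COCC[C@@H:4](C)[O:2][BH2:9]`? H9-C4 has to form, and B9-H9 has to break. The step drawn here, read from left to right, is a hydride shift from boron to carbon in the Lewis adduct of a borane and a carbonyl compound.

What is the starting molecule? The reactant `[BH3-:9][O+:2]=[C:4](C)CCOC` is a single species: a ketone whose oxygen, O2, carries the boron atom B9. The carbonyl carbon C4 bears O2, a methyl group and a two-carbon chain that ends in a methoxy group. B9 bears O2, H9 and two further hydrogens, three hydrogens in all, and H9 is the name used here for the one that moves. As drawn, O2 has a positive formal charge and B9 a negative one. The structure holds no ring.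

How are the reacting atoms linked? Four atoms take part, and in the reactant they form an open chain in the order C4, O2, B9, H9. C4 and O2 share a double bond in the drawing, and B9 lies between O2 and H9. The methyl group, the chain and its methoxy end stay outside the bonds that change.

What else changes in the drawing? C4-O2 drops to a single bond. B9-O2 is drawn as a single bond on both sides.

What is new in the product? In `[BH2:9][O:2][C@H:4](C)CCOC`, the new bond joins H9 to C4. C4 now bears four different groups and is drawn as a stereocentre of one hand. B9 bears O2 and two hydrogens, and both formal charges are gone.

Electronic energies in the gas phase, barriers from the reactant at its lowest located minimum; both levels on geometries from B3LYP-D3(BJ)/def2-SVP. From B3LYP/def2-SVP to B3LYP-D3(BJ)/def2-SVP this step's barrier goes from 18.4 kcal/mol to 17.4 kcal/mol: by -1.0 kcal/mol. In its class, 120 steps computed alike, the same change comes to -1.0 kcal/mol in the median and to between -1.9 kcal/mol and -0.5 kcal/mol in eight of ten: this step lies inside that span. In eight of ten or more of these steps the class's median, added to the barrier at B3LYP/def2-SVP, gave the barrier at B3LYP-D3(BJ)/def2-SVP to within 0.9 kcal/mol: on a next step of the class computed alike allow for that much. For this step too the sum came within the allowance: 17.4 kcal/mol, 0.0 kcal/mol from its barrier at B3LYP-D3(BJ)/def2-SVP; with nothing added the two barriers lie 1.0 kcal/mol apart; this step is itself among the 120 steps counted.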